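Question: for the step `c1cc2c([nH]c3c4[nH]c5c(c4[c:4](c(C#N)c32)[O-:9])cccc5)cc1.[CH3:2][Br:3]>>[O:9]([c:4]1c2c([nH]c3ccccc23)c2[nH]c3c(cccc3)c2c1C#N)[CH3:2].[Br-:3]`, how large is the barrier, and how long are the forming O9-C2 bond and the breaking C2-Br3 bond at the transition state?

The forecaster pictured O9 attacking C2 from the side opposite bromine, with the charge moving from a large delocalised anion onto a small bromide ion. The forecaster judged O9 to be a weak nucleophile by the standards of oxide oxygens. It reasoned that the negative charge would spread into the ring at C4 and that the neighbouring cyano group would pull it further. It argued that the extended fused framework should stabilise the charge as well. The forecaster concluded that such a stabilised oxygen would lose much of the driving force of a simple alkoxide. It expected the oxygen to have to localise charge in order to bond, and that this demand should set the barrier. The forecaster reasoned that the weak nucleophile would call for a fairly central transition state. It expected C2-Br3 to be clearly stretched at that point. It also expected O9-C2 to stand above its final length in the product.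

The step is a substitution of halide by an aryloxide.

In the drawn reactants O9 carries the formal negative charge and is bonded to C4, and C2 is the methyl carbon bonded to Br3. A cyano group stands on the ring carbon next to C4, and the fused ring system holds two ring nitrogens, each bearing hydrogen. In the product O9 is bonded to both C4 and C2, and bromide stands apart as an anion. One bond forms, O9-C2, and one breaks, C2-Br3.

Behind both energies and geometries stands OrbMol v2, which is a neural network potential. For the energy, numbers mean gas-phase free energy (Grimme's treatment of low modes, 298 K, 1 atm), measured from the complex of the two partners, except where stated.

How high is the climb? The computation gives a barrier of 17.9 kcal/mol. The blind forecast of 19.0 kcal/mol for the barrier lies 1.1 kcal/mol over the calculated value. A single initial conformer lies behind the barrier.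

Now the reacting centre. Charges and Wiberg bond orders are from GFN2-xTB. The calculation finds an O9-C2 bond order of 0.34 at the transition state, a C2-Br3 bond order of 0.54 and a C4-O9 bond order of 1.32.

The new bond comes next, and the optimised structures have O9-C2 at 1.44 Å at the path's product end and O9-C2 measuring 1.98 Å in the transition state. The forecast of 1.98 Å for O9-C2 is exactly the calculated value.

For the bond to bromine, the computed geometries have C2-Br3 of length 1.96 Å at the reactant end and C2-Br3 measuring 2.41 Å in the transition state. The forecast of 2.30 Å for C2-Br3 is 0.11 Å shorter than the calculated value. The potential was fitted to ωB97M-V with def2-TZVPD.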